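Look at the two molecules and ask what a forecaster, with nothing but the drawings, would think first. The forecaster thought of a dipole meeting a double bond, with a ring closing in a single transition state. To keep the names straight: partner A is `N#CC[N:9]=[N+:4]=[N-:3]`, which bears N3, N4 and N9, and partner B is `CC(=O)O[CH:7]=[C:1](C)C`, which bears C1 and C7. As drawn, N9 carries the cyanomethyl group, C7 carries the acetate oxygen and one hydrogen, and C1 carries two methyl groups. N9-C7 forms and N3-C1 forms, and the product `CC(=O)O[C@@H]1N(CC#N)N=NC1(C)C` is a five-membered ring.

How did the reasoning go from there? The forecaster reasoned that the acetate oxygen on C7 should push electron density toward C1. It reasoned that the cyanomethyl group would pull density out of the azide, so the alkene was expected to give and the azide to take. The forecaster argued that charge would pass mainly where C1 meets N3, so this contact should be the shorter of the two. It thought that the two methyl groups on C1 would keep N3 somewhat further out than otherwise, and it still expected N9-C7 to be the longer contact. The forecaster pictured both new bonds as still long against their final values, with the alkene carbons only partly changed, and so the saddle point should be central. For the barrier, the forecaster reasoned that an azide would pay for bending out of its linear shape. It thought that the oxygen on one partner and the cyano-bearing group on the other should help, while the fully substituted C1 would cost something.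

Now to the computed saddle point, where the reacting atoms form a ring of five atoms. What separates N9 from C7 there? The optimised structure has N9-C7 at 2.23 Å at the transition state. On this contact, the forecast of 2.36 Å for N9-C7 was 0.13 Å too long, which counts as a hit. And the other contact? There the geometry shows N3-C1 at 2.10 Å. The forecast of 2.12 Å for N3-C1 was 0.02 Å too long, which counts as a hit. For scale, you can set these against the finished ring, which has N9-C7 at 1.44 Å at the product end of the path and N3-C1 at 1.50 Å.

How far have the bonds come? You need a convention before you read such figures: by bond order is meant the Wiberg bond order in the IAO basis, by charge the IAO charge, at B3LYP-D3(BJ)/def2-SVP. With that settled, N9-C7 has made 28% of its change in bond order at the transition state, and N3-C1 has made 38% of its change in bond order. On average the two forming bonds stand at 33% of their change in bond order. The old multiple bonds are part of the same question: within the alkene you find a bond order of 1.45 for C7-C1, and within the azide a bond order of 1.39 for N9-N4. Along the path the bonds change in one stage. As to where on the path the saddle point lies, the blind forecast that the transition state would be central does not hold: this is an early transition state.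

Which way does charge move between the two molecules? In the calculation, partner B has given up 0.15 e of charge at the transition state. The frontier orbitals speak to the same question: the gap from the HOMO of partner B to the LUMO of partner A at B3LYP-D3(BJ)/def2-SVP, 4.8 eV, is smaller than the gap from the HOMO of partner A to the LUMO of partner B at B3LYP-D3(BJ)/def2-SVP, 7.7 eV.

That leaves the height of the climb. One more convention is due here: what follows is electronic energy at ωB97M-V/def2-TZVP on geometries from B3LYP-D3(BJ)/def2-SVP in the gas phase wherever nothing else is named, with each barrier counted from the complex of the two partners. What does it cost to shape each molecule for the saddle point? Here the electronic distortion energy of partner A at B3LYP-D3(BJ)/def2-SVP in the gas phase, 23.5 kcal/mol, is larger than that of partner B, 9.5 kcal/mol. Against that cost stands an electronic interaction energy of -24.5 kcal/mol between the two distorted partners at the transition state at B3LYP-D3(BJ)/def2-SVP in the gas phase. And the climb itself? From the complex to the saddle point the calculation gives a barrier in electronic energy above the complex of the two partners at ωB97M-V/def2-TZVP//B3LYP-D3(BJ)/def2-SVP in the gas phase that comes to 23.7 kcal/mol. The blind forecast of 21.0 kcal/mol for the barrier in electronic energy above the complex of the two partners at ωB97M-V/def2-TZVP//B3LYP-D3(BJ)/def2-SVP in the gas phase was 2.7 kcal/mol too low.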